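Where does the saddle point of this step lie on its path, and how does that place stand among steps of its kind?

Good question; let us take it slowly and begin with the drawing itself: `CN(C)C(=O)[C@@H:8]1[CH2:4][O:7][C:9]1=O>>CN(C)C(=O)[CH:8]=[C:9]=O.[CH2:4]=[O:7]`. Read the left side atom by atom. The molecule holds one four-membered ring, and that ring is a cyclic ester. Going round it, you meet C8, C4, O7 and C9. C8 is a ring carbon with one hydrogen, and it carries the dimethylamide group: the carbonyl carbon of that group is bonded straight to C8, and its nitrogen bears two methyl groups. C8 is also the one stereocentre of the molecule as drawn. C4, next to it, is a methylene carbon with two hydrogens and no other substituent. O7 is the ring oxygen, bonded to C4 and C9. C9 is the carbonyl carbon of the ring, with its own oxygen doubly bonded outside the ring, and it is bonded to C8. So one amide carbonyl group sits on a reacting carbon, and the ring carbonyl carbon is itself a reacting atom.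

The right side shows two molecules. One is `CN(C)C(=O)[CH:8]=[C:9]=O`, in which C8 still holds its hydrogen and the dimethylamide group, and C9 keeps its outer oxygen. The other is `[CH2:4]=[O:7]`, formaldehyde, made of C4 with its two hydrogens and O7.

The step drawn here, read from left to right, is a [2+2] cycloreversion of a beta-lactone to a ketene and a carbonyl compound.

Now trace the bonds. Which ones go? C8-C4 breaks, and O7-C9 breaks. These two bonds lie opposite each other in the ring of the reactant and share no atom. What becomes of the other two ring bonds? C8-C9 rises to a double bond, and C4-O7 rises to a double bond. The outer oxygen stays on C9, so the chain from C8 through C9 to that oxygen ends up with two double bonds in a row. One molecule on the left becomes two on the right, and the ring atoms are shared out between them: C8 and C9 go to the ketene, C4 and O7 to formaldehyde.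

How far a bond has come means the share that it has made of its change in Wiberg bond order between the path's two ends; energies are electronic, at B3LYP-D3(BJ)/def2-SVP, in the gas phase, counted from the minimum at the reactant end of the path. The step has a barrier of 58.3 kcal/mol and a reaction energy of +26.9 kcal/mol. At the saddle point C8-C4 measures 2.38 Å (bond order 0.34) and O7-C9 measures 1.63 Å (bond order 0.60). The 143 steps of its class, computed alike, have a median of 62% for how far the two breaking bonds have come at the saddle point, and eight of ten lie between 55% and 68%; here it is 56% on the mean: this step lies at the lower edge of that span, within a point of its end. Up to a reaction energy of +25.4 kcal/mol, their median, these steps make up the less uphill half, with saddle points at a median of 57%; the other half at 65%: in this class the bonds have come less far at the saddle points of the less uphill steps; this step is of the more uphill half. Three classes computed alike, in the order of their median reaction energies, each with that median and with the median of how far the bonds have come at its saddle points: 258 steps of the kind a 1,3-dipolar cycloaddition of an azomethine ylide to an alkene: -43.0 kcal/mol, 27%; 53 steps of the kind a [2+2] cycloaddition of a ketene with an alkene to a cyclobutanone: -28.4 kcal/mol, 41%; this step's own class, 143 steps: +25.4 kcal/mol, 62%. A next step of this step's class has 7 points to allow for around the class's median: eight of ten or more of its steps keep within that; less far the less uphill that next step is.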